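Let us put the step on the board: `c1csc([C:4]#[N+:7][O-:8])c1.FC(F)(F)[N:9]=[CH2:3]>>FC(F)(F)[N:9]1[C:4](c2cccs2)=[N:7][O:8][CH2:3]1`. On the left partner, C4 carries the thiophene ring and is joined to N7, and N7 carries O8, with a formal positive charge on N7 and a formal negative charge on O8. On the right partner, N9 bears the trifluoromethyl group and is double-bonded to C3, a methylene end. C4-N9 and O8-C3 are the new bonds. N9-C3 drops to a single bond, and C4-N7 drops from a triple to a double bond. The product holds a ring of five atoms, with the thiophene ring on C4 and the trifluoromethyl group on N9.

As drawn, from left to right, this step is a 1,3-dipolar cycloaddition of a nitrile oxide to an imine.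

So there is one saddle point to talk about, and we can still quote its barrier as several numbers. How high is it? Counted from where? And on which level of theory?

Let us fix our convention now: unless the sentence names something else, read every energy as electronic energy at ωB97M-V/def2-TZVP on geometries from B3LYP-D3(BJ)/def2-SVP in the gas phase and every barrier as measured from the separated molecules. For this saddle point the calculation finds a barrier that comes to 8.8 kcal/mol above the separated molecules, in electronic energy at ωB97M-V/def2-TZVP//B3LYP-D3(BJ)/def2-SVP in the gas phase.

The two partners also meet in a complex, a minimum at the reactant end of the path, and that minimum is a starting point of its own. Counted from there, the same saddle point has a barrier that comes to 15.2 kcal/mol above the complex of the two partners, in electronic energy at ωB97M-V/def2-TZVP//B3LYP-D3(BJ)/def2-SVP in the gas phase.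

How far apart do these two zeros lie? We go to the level of the geometries themselves, where the calculation has a barrier that comes to 6.2 kcal/mol above the separated molecules, in electronic energy at B3LYP-D3(BJ)/def2-SVP in the gas phase. Counted from the complex of the two partners the barrier in electronic energy at B3LYP-D3(BJ)/def2-SVP in the gas phase is 8.3 kcal/mol higher than counted from the separated molecules. The depth of the complex is no sharp number here: in a double-zeta basis close partners borrow each other's basis functions, and that lowers both the complex and the transition state by a few kcal/mol against the separated molecules.

Now we leave every structure as it stands and change only the level. What does each one make of these same geometries? With the saddle point and the minima on both sides kept as optimised at B3LYP-D3(BJ)/def2-SVP, the barrier in electronic energy above the separated molecules in the gas phase comes to 6.2 kcal/mol at B3LYP-D3(BJ)/def2-SVP, 11.5 kcal/mol at B3LYP/6-31G(d), 8.1 kcal/mol at M06-2X/6-31G(d) and 8.8 kcal/mol at ωB97M-V/def2-TZVP.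

Next we take the shifts one at a time. Going from B3LYP-D3(BJ)/def2-SVP to B3LYP/6-31G(d)//B3LYP-D3(BJ)/def2-SVP, in electronic energy in the gas phase, raises the barrier, counted from the separated molecules, by 5.3 kcal/mol. Likewise, going from B3LYP-D3(BJ)/def2-SVP to M06-2X/6-31G(d)//B3LYP-D3(BJ)/def2-SVP, in electronic energy in the gas phase, raises the barrier, counted from the separated molecules, by 1.9 kcal/mol.

Where does the step lead, once the ring has closed? The step has a reaction energy that comes to -37.7 kcal/mol between the minima at the two ends of the path, in electronic energy at ωB97M-V/def2-TZVP//B3LYP-D3(BJ)/def2-SVP in the gas phase. The path shows a reaction energy that comes to -29.8 kcal/mol between the minima at the two ends of the path, in electronic energy at B3LYP-D3(BJ)/def2-SVP in the gas phase.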